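`CC(C)/[CH:6]=[S+:1]/[O-:3].C1CC([CH:9]=[CH2:7])C1>>CC(C)[C@H:6]1[S:1][O:3][CH2:7][C@@H:9]1C1CCC1`

`CC(C)/[CH:6]=[S+:1]/[O-:3].CNC(=O)[CH:9]=[CH2:7]>>CNC(=O)[C@@H:9]1[C@@H:6](C(C)C)[S:1][O:3][CH2:7]1`

The two reactions drawn here belong to one class: read from left to right, each is a 1,3-dipolar cycloaddition of a sulfine (a thiocarbonyl oxide) to an alkene.

In both the cyclobutyl member and the methylcarbamoyl member the dipole is the same molecule, a sulfine whose carbon C6 carries an isopropyl group and a hydrogen. C6 is doubly bonded to S1, and S1, with a formal positive charge, is singly bonded to O3, with a formal negative charge. The partner in each case is a terminal alkene: C7 is a methylene end, and C9 carries one hydrogen and one substituent. Two bonds form, C6-C9 and O3-C7, and through them each reaction closes a ring. No bond breaks as drawn: C6-S1 drops to a single bond, and C9-C7 drops to a single bond. The one change between the members is the group on C9: a cyclobutyl group, joined through a ring carbon, in the cyclobutyl member, and a methylcarbamoyl group, joined through its carbonyl carbon, in the methylcarbamoyl member. That group stands directly on an atom of the new C6-C9 bond. Each product is a saturated five-membered ring running C6, S1, O3, C7, C9, with the isopropyl group on C6 and the varied group on C9, both of these ring carbons being stereocentres.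

The energies at both levels rest on the geometries optimised at B3LYP-D3(BJ)/def2-SVP; both members' barriers are counted from the separated molecules; a gap is called only where it is larger than 1.0 kcal/mol; the barriers are told in electronic energy, in the gas phase. The members are compared by their exo transition states, and the endo ones are left out.

At B3LYP-D3(BJ)/def2-SVP the barrier is 11.1 kcal/mol for the cyclobutyl member and 5.4 kcal/mol for the methylcarbamoyl member, a gap of 5.7 kcal/mol with the methylcarbamoyl member as the lower.

The cyclobutyl member comes to a barrier of 22.2 kcal/mol at ωB97M-V/def2-TZVP, the methylcarbamoyl member to one of 17.3 kcal/mol; between the two lies a gap of 4.9 kcal/mol, the methylcarbamoyl member being the lower.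

Between B3LYP-D3(BJ)/def2-SVP and ωB97M-V/def2-TZVP the two barriers move by +11.1 kcal/mol (the cyclobutyl member) and +11.9 kcal/mol (the methylcarbamoyl member); the methylcarbamoyl member's barrier less the cyclobutyl member's makes a gap of -5.7 kcal/mol before the change and of -4.9 kcal/mol after, a move of 0.8 kcal/mol.

Taking the counted pairs of the class together, 436 pairs of 356 reactions, barriers move by 11.6 kcal/mol in the median, gaps by 0.7 kcal/mol, each taken without its sign; in eight of ten pairs the gap moves by 1.1 kcal/mol at most; among the 297 pairs with a called gap at B3LYP-D3(BJ)/def2-SVP the order is the same at ωB97M-V/def2-TZVP for 249, the other way round for none and too close to call for 48; this pair is one of those counted.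

With a further pair of the class in view, the gap at B3LYP-D3(BJ)/def2-SVP stands for the gap at ωB97M-V/def2-TZVP, give or take 1.1 kcal/mol in eight cases of ten; a barrier by itself moves by 11.6 kcal/mol in the median, at least twice as far as a gap (0.7 kcal/mol); these numbers are on the change of level alone, not on how true either level is.

The gap of this pair moves by 0.8 kcal/mol, which lies within the 1.1 kcal/mol of eight in ten; the order of the two holds, with the methylcarbamoyl member the lower at B3LYP-D3(BJ)/def2-SVP as at ωB97M-V/def2-TZVP.

How often such an estimate holds was counted on some computed cases of the class; for further cases it may hold less often.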